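The forecaster's first thought on seeing the two structures is that a hydrogen would be handed across while an oxygen attacks, all within one cyclic arrangement. Let us put the molecules on the board before we go on with that thought. The reaction is `C[CH:2]=[CH2:4].N[CH:6]=[O:3]>>C[CH:2]([O:3][C-:6]=[NH2+])[CH3:4]`, and partner A is `N[CH:6]=[O:3]`, which bears O3, C6 and H6, and partner B is `[CH2:4]=[CH:2]C`, which bears C2 and C4.

What can we read off the drawing? H6 starts on C6, the carbon that also carries the nitrogen and the oxygen. C6-H6 breaks, C4-H6 forms at the unsubstituted end of the alkene, and C2-O3 forms at the carbon that bears the methyl group. In the product C6 has no hydrogen and is drawn with a negative formal charge next to a positively charged nitrogen. The reacting atoms C2, O3, C6, H6 and C4 make up a ring of five.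

Now the reasoning of the forecaster. The forecaster reasoned that C6 would be left as a divalent carbon flanked by oxygen and nitrogen. It reasoned that making such a carbon would cost the carbonyl double bond and a carbon-hydrogen bond as well. The forecaster thought that the two heteroatoms should steady this carbon, but that they should not do so enough to keep the step from being markedly endothermic. The barrier was expected to lie somewhat above that reaction energy, so the forecaster guessed a high figure for it. The forecaster argued that so endothermic a step should have a transition state that looks like the product. C2-O3 was therefore expected to be well on its way toward a bond, and C6-H6 was expected to be substantially stretched. On the position of the saddle point the guess was late.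

We turn to the geometry that the calculation gives. The saddle point shows lengths of 1.25 Å for C4-H6 and 1.97 Å for C2-O3 and 1.61 Å for C6-H6 at the transition state. For reference, the ends of the path have C6-H6 at 1.12 Å at the reactant end of the path and C2-O3 at 1.44 Å at the product end of the path. The saddle point carries a single imaginary frequency of 588i cm-1, and of the stretching of the three forming and breaking bonds in the imaginary mode, C6-H6 makes up 58%.

How far has each bond come? One convention is needed here: bond orders are Wiberg bond orders in the IAO basis and charges are IAO charges, at B3LYP-D3(BJ)/def2-SVP. By that count, C6-H6 has made 65% of its change in bond order at the transition state, and C4-H6 has made 62% of its change in bond order. For the carbon-oxygen bond, C2-O3 has made 48% of its change in bond order. Over the whole set, the three forming and breaking bonds have made 58% of their change in bond order on average. As for the shape of the path, the path has a single stage.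

What moves in the way of charge? The calculation gives C6 with a charge of 0.32 e at the reactant end of the path and C6 with a charge of 0.11 e at the transition state. Between the two molecules, partner A has taken up 0.05 e of charge at the transition state.

Now we need the height of the climb, and with it a convention: energies are given in electronic energy at M06-2X/def2-TZVP//B3LYP-D3(BJ)/def2-SVP in the gas phase, unless something else is named, and a barrier is counted from the separated molecules. The calculation gives a 47.6 kcal/mol barrier in electronic energy above the separated molecules at M06-2X/def2-TZVP//B3LYP-D3(BJ)/def2-SVP in the gas phase. Across the methods, the same saddle point gives a barrier in electronic energy above the separated molecules in the gas phase of 40.4 kcal/mol at B3LYP-D3(BJ)/def2-SVP, 46.5 kcal/mol at ωB97M-V/def2-TZVP and 47.6 kcal/mol at M06-2X/def2-TZVP.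

That leaves the four guesses, which we take one at a time. On the height: the blind forecast of 64.0 kcal/mol for the barrier in electronic energy above the separated molecules at M06-2X/def2-TZVP//B3LYP-D3(BJ)/def2-SVP in the gas phase came out 16.4 kcal/mol too high. On the new carbon-oxygen distance: the blind forecast of 1.95 Å for C2-O3 at the transition state came out 0.02 Å too short, which counts as a hit. On the carbon-hydrogen distance at C6: the forecast of 1.45 Å for C6-H6 came out 0.16 Å too short. On where the saddle point lies along the path: the blind forecast that the transition state would be late does not hold: the saddle point is central.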